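The problem as it is set. Given the step `O[CH2:3][NH2:9].C=[CH:8][NH2:4]>>[H]/[N:9]=[CH:3]/O.[NH3:4].C=[CH2:8]`, how high is the barrier, and what is the reaction energy? The convention for the answer: unless something else is named, an energy here is an electronic energy at B3LYP-D3/TZVP in the gas phase, and a barrier is counted from the separate reactants, each as the data set optimised it on its own. The energies are the RGD1 data set's own, at B3LYP-D3/TZVP; the set assigned the saddle point to this reaction with a trained classifier and reports no path followed from it at a DFT level; bond orders and charges are ours, at B3LYP-D3(BJ)/def2-SVP on the data set's geometries.

I begin with the structures. One reactant is `[NH2:9][CH2:3]O`, the other is `C=[CH:8][NH2:4]`. On the product side I count three molecules: `[H]/[N:9]=[CH:3]/O`, `[NH3:4]` and `C=[CH2:8]`. I commit to the bond list. C3-H3 breaks. N9-H9 breaks. N4-C8 breaks. H3-C8 forms. H9-N4 forms. C3-N9 rises to a double bond. Two hydrogens change hands between the two reactants, and the amino group of the second reactant leaves with one of them.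

What kind of transition state? I trace the reacting atoms: C3, H3, C8, N4, H9, N9, and back to C3. That is a ring of six atoms. Good. I move on.

How stretched is each bond in that ring? The forecaster reasoned that N4 should take up H9 readily. It thought that C8 would accept H3 only reluctantly, so it expected the hydrogen exchange between the nitrogens to be the further advanced of the two. Even so, the forecaster expected N9-H9 to be only moderately elongated at the saddle point. The forecaster argued that N4-C8 would lose its conjugation once N4 takes up H9, so that this bond should be stretched considerably yet still be there.

Now the geometry. The calculation gives 1.26 Å for H3-C8 and 1.15 Å for H9-N4 and 1.58 Å for C3-H3 and 1.52 Å for N9-H9 and 1.51 Å for N4-C8 at the transition state. On the donor nitrogen's bond to hydrogen: the forecast of 1.25 Å for N9-H9 came out 0.27 Å too short. On the bond that holds the amino group: the forecast of 1.95 Å for N4-C8 came out 0.44 Å too long.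

Lengths alone do not tell me how far each bond has come, and I want bond orders. A word on what they mean: the charges are IAO charges and the bond orders are of Wiberg's kind, in the IAO basis, at B3LYP-D3(BJ)/def2-SVP on the data set's geometries. For the two forming bonds, the bond order of H3-C8 at the transition state, 0.60, and that of H9-N4, 0.61, are about the same. For the two breaking bonds to hydrogen, the bond order of C3-H3 at the transition state, 0.29, and that of N9-H9, 0.29, are about the same. The calculation also gives C3-N9 with a bond order of 1.45 at the transition state. That leaves the third breaking bond. Here N4-C8 stands at 22% of its change in bond order, and at the transition state, H9-N4 is further along than N4-C8. Over the whole set, on average the several forming and breaking bonds stand at 58% of their change in bond order at the transition state, and the saddle point is central.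

Now the height. The forecaster reasoned that a double hydrogen transfer in a six-membered ring should be costly, because several bonds would have to reorganise at once. It thought that the hydroxyl and amino groups on C3 would help, and that H3 should leave with hydride character. From these two considerations it guessed its barrier.

For this step the calculation gives a barrier of 69.1 kcal/mol in electronic energy at B3LYP-D3/TZVP in the gas phase (above the separate reactants, each as the data set optimised it on its own). On the height: the blind forecast of 48.0 kcal/mol for the barrier in electronic energy at B3LYP-D3/TZVP in the gas phase (above the separate reactants, each as the data set optimised it on its own) came out 21.1 kcal/mol too low.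

What of the other side? Between the two sides the calculation gives a reaction energy of 9.5 kcal/mol in electronic energy at B3LYP-D3/TZVP in the gas phase (between the molecules of the two sides, each as the data set optimised it on its own). For the way back it gives a reverse barrier of 59.6 kcal/mol in electronic energy at B3LYP-D3/TZVP in the gas phase (above the separate products, each as the data set optimised it on its own).

Answer: a barrier of 69.1 kcal/mol in electronic energy at B3LYP-D3/TZVP in the gas phase (above the separate reactants, each as the data set optimised it on its own); a reaction energy of 9.5 kcal/mol in electronic energy at B3LYP-D3/TZVP in the gas phase (between the molecules of the two sides, each as the data set optimised it on its own).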